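`O=[C:8]=[CH:1]F.CCC[CH:4]=[O:7]>>CCC[C@@H:4]1[C@H:1](F)[C:8](=O)[O:7]1`

`O=[C:8]=[CH:1]Cl.CCC[CH:4]=[O:7]>>CCC[C@@H:4]1[C@H:1](Cl)[C:8](=O)[O:7]1`

As drawn, from left to right, either reaction is a [2+2] cycloaddition of a ketene with a carbonyl compound to a beta-lactone.

The single change between the two structures is the halogen on C1: the fluoro member carries a fluorine atom there, the chloro member a chlorine atom. In either ketene, C1 also bears one hydrogen and is double-bonded to C8, which is in turn double-bonded to its own oxygen. The partner in both members is butanal, a four-carbon aldehyde whose carbonyl carbon C4 bears a propyl chain and is double-bonded to O7. In both members C1-C4 forms and C8-O7 forms, while C1-C8 drops to a single bond and C4-O7 drops to a single bond. The halogen thus stands directly on a reacting atom, one end of the new bond to C4. Each product is a beta-lactone, a four-membered ring of three carbons and one oxygen, with the halogen on the carbon next to the ring carbonyl and the propyl chain on the carbon bound to the ring oxygen.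

The energies at both levels rest on the geometries optimised at B3LYP-D3(BJ)/def2-SVP; a gap is called only where it is larger than 1.0 kcal/mol; the numbers compared are electronic energies in the gas phase; the zero of both barriers is the separated molecules.

At M06-2X/def2-TZVP one finds a barrier of 13.2 kcal/mol for the fluoro member and of 18.4 kcal/mol for the chloro member; the gap is 5.2 kcal/mol, and the lower barrier is the fluoro member's.

The barriers at ωB97M-V/def2-TZVP are 12.2 kcal/mol for the fluoro member and 17.4 kcal/mol for the chloro member, a gap of 5.2 kcal/mol with the fluoro member as the lower.

With the change of level the fluoro member's barrier moves by -1.0 kcal/mol and the chloro member's by -1.0 kcal/mol; the gap, the chloro member's barrier less the fluoro member's, stays at +5.2 kcal/mol: no move, to the tenth.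

For the 461 pairs counted in this class, which 357 reactions make up, a barrier's move has a median size of 1.0 kcal/mol, a gap's move one of 0.2 kcal/mol, and eight of ten gaps move by no more than 0.6 kcal/mol; of the 335 pairs whose gap is called at M06-2X/def2-TZVP, the order is kept at ωB97M-V/def2-TZVP by 322, turned round by none and too close to call for 13; this pair is one of those counted.

Turning to a further pair of the class, take the gap at M06-2X/def2-TZVP as the estimate of the gap at ωB97M-V/def2-TZVP, usually to within 0.6 kcal/mol; a barrier by itself moves by 1.0 kcal/mol in the median, at least twice as far as a gap (0.2 kcal/mol); none of these numbers says how accurate either level is.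

The gap of this pair moves by 0.0 kcal/mol, which lies within the 0.6 kcal/mol of eight in ten; the fluoro member has the lower barrier at M06-2X/def2-TZVP and at ωB97M-V/def2-TZVP alike: the order holds.

How often such an estimate holds was counted on some computed cases of the class; for further cases it may hold less often.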